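Two groups mark the reaction as drawn, `CC(C)(C)/[CH:9]=[CH:6]/[CH2:1][SiH:7](C)C>>CC(C)(C)[C@H:9]([SiH:7](C)C)[CH:6]=[CH2:1]`: a tert-butyl group at one end of a three-carbon chain and a dimethylsilyl group at the other. In the reactant, `C[SiH:7](C)[CH2:1]/[CH:6]=[CH:9]/C(C)(C)C`, C9 bears the tert-butyl group and one hydrogen, C6 bears one hydrogen, and C1 is a methylene carbon bearing two hydrogens and Si7. Si7 carries two methyl groups and one hydrogen in addition to C1. The double bond lies between C6 and C9 and is drawn trans, with the tert-butyl group and C1 on opposite sides of it. As drawn, from left to right, this step is a 1,3-silyl shift of an allylsilane. The reacting atoms are four: C1, C6 and C9 in a row, and Si7 on C1. Along the chain, three bonds separate Si7 from C9 in the reactant. The Si7-C1 bond breaks and the Si7-C9 bond forms, so silicon changes its carbon partner from one end of the three-carbon chain to the other. C1-C6 rises to a double bond and C6-C9 drops to a single bond, so the double bond also changes place within the chain. The two methyl groups and the hydrogen on silicon stay on it, the tert-butyl group stays on C9, and no hydrogen changes its carbon. The product, `[CH2:1]=[CH:6][C@@H:9]([SiH:7](C)C)C(C)(C)C`, has a vinyl group made of C1 and C6, and C9 now bears silicon, the tert-butyl group, the vinyl group and one hydrogen. Those four different groups make C9 a stereocentre, drawn with one defined configuration; the reactant as drawn has none. Counted from the reactant at its lowest located minimum: electronic energies, gas phase, geometries from B3LYP-D3(BJ)/def2-SVP throughout. The barrier of this step: 49.0 kcal/mol at M06-2X/def2-TZVP; 49.9 kcal/mol at ωB97M-V/def2-TZVP; the move, +0.9 kcal/mol. Eight of ten of the 138 steps of its class computed alike show a move between +1.1 kcal/mol and +2.0 kcal/mol, with a median of +1.5 kcal/mol: this step lies under the lower end of that span. A next step of this class computed alike: its barrier at M06-2X/def2-TZVP plus the class's median, give or take 0.5 kcal/mol, is what to expect at ωB97M-V/def2-TZVP: it held in eight of ten or more of these steps. For this step the sum did not come within the allowance: 50.5 kcal/mol, 0.6 kcal/mol from its barrier at ωB97M-V/def2-TZVP; taken as it is, the barrier at M06-2X/def2-TZVP misses that at ωB97M-V/def2-TZVP by 0.9 kcal/mol; this step is itself among the 138 steps counted.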